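Three bonds are at stake in `Fc1ccc(C[C:1]#[CH:5])cc1.C[S:9][OH:4]>>C[S@:9](/[CH:5]=[CH:1]/Cc1ccc(F)cc1)=[O:4]`: C1-H4 and C5-S9 are to be made, and O4-H4 is to be broken. The step drawn here, read from left to right, is a syn addition of a sulfenic acid to an alkyne over five centres, giving the vinyl sulfoxide. Two molecules stand on the left. The alkyne `[CH:5]#[C:1]Cc1ccc(F)cc1` is terminal: C5 is its end carbon and carries one hydrogen, and C1, the inner alkyne carbon, carries a methylene group that links it to a benzene ring with fluorine para to that methylene. In the sulfenic acid `C[S:9][OH:4]`, S9 bears a methyl group and O4, and O4 bears H4. One molecule stands on the right, the vinyl sulfoxide `C[S@@:9](=[O:4])/[CH:5]=[CH:1]/Cc1ccc(F)cc1`. New in it are C5-S9 and C1-H4; gone is O4-H4, with H4 having passed from O4 to C1. C1-C5, a triple bond in the alkyne, is drawn as a double bond in the product. S9 bears the methyl group, C5 and O4, and the sulfur-oxygen bond, drawn single in the acid, is drawn double in the sulfoxide. C5 carries S9 and one hydrogen, and C1 carries the former H4 and the methylene group. The carbon-carbon double bond is drawn with S9 and the methylene group on opposite sides, and S9 is drawn as a stereocentre of one configuration. The comparison is of electronic energies in the gas phase; the geometries come from B3LYP-D3(BJ)/def2-SVP and stay the same at both levels; reaction energies are differences between the separate, relaxed molecules of the two sides. This step's reaction energy reads -27.4 kcal/mol at B3LYP-D3(BJ)/def2-SVP and -33.9 kcal/mol at B3LYP-D3(BJ)/def2-TZVP; the shift is -6.5 kcal/mol. Within the class, over 289 counted steps, the median shift is -5.9 kcal/mol and eight of ten fall between -6.6 kcal/mol and -4.5 kcal/mol; this step, one of those counted, lies inside that span. Given a further step of the class, take 5.9 kcal/mol off its reaction energy at B3LYP-D3(BJ)/def2-SVP to estimate the one at B3LYP-D3(BJ)/def2-TZVP, allowing 1.4 kcal/mol (how far the span above reaches from its median); the margin is on the shift between the two levels alone, not on how accurate either level is. For this step the rule yields -27.4 kcal/mol less 5.9 kcal/mol, that is -33.3 kcal/mol, where B3LYP-D3(BJ)/def2-TZVP gives -33.9 kcal/mol; the difference, 0.6 kcal/mol, is inside the margin.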